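Which bonds between the labelled atoms have to be made and broken in `CC(=O)Oc1ccc(-[c:9]2[n:8][n:1][n:7](C)[n:3]2)cc1>>CC(=O)Oc1ccc([C:9]#[N+:3][N-:7]C)cc1.[N:8]#[N:1]`? The step drawn here, read from left to right, is a loss of dinitrogen from a 2,5-disubstituted tetrazole to a nitrile imine.

Two bonds break: C9-N8 and N7-N1. Both belong to the five-membered ring of `CC(=O)Oc1ccc(-[c:9]2[n:8][n:1][n:7](C)[n:3]2)cc1`, whose atoms run C9, N8, N1, N7, N3 and back to C9. No bond arises between atoms that were unbonded in the reactant. C9-N3 and N1-N8 are ring bonds as well; each stays in place and is a triple bond in the products as drawn.

What does the reactant carry at these atoms? C9 is the one carbon of the ring, and it bears a benzene ring, joined through one of that ring's six carbons. The benzene ring carries an acetoxy group at the position para to C9. N7 bears a methyl group. N8, N1 and N3 carry no substituent, and each is bonded to its two ring neighbours alone.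

Which atoms leave, and what is new in the organic product? N8 and N1 depart as `N#N`, a molecule of dinitrogen with nothing attached to it. The three atoms C9, N3 and N7 remain as an open chain in `CC(=O)Oc1ccc([C:9]#[N+:3][N-:7]C)cc1`. There C9 bears the benzene ring and its triple bond to N3, N3 carries a formal positive charge, and N7 carries a formal negative charge beside its methyl group.

Geometries from B3LYP-D3(BJ)/def2-SVP; on them electronic energies in the gas phase, barriers from the minimum at the reactant end of the path.

Between B3LYP-D3(BJ)/def2-SVP and B3LYP-D3(BJ)/def2-TZVP this step's barrier moves by -3.5 kcal/mol: from 44.2 kcal/mol to 40.7 kcal/mol. The 55 steps of its class computed alike show -3.4 kcal/mol in the median for that change, eight of ten between -3.7 kcal/mol and -3.3 kcal/mol: this step lies inside that span. A next step of this class computed alike: its barrier at B3LYP-D3(BJ)/def2-SVP plus the class's median, give or take 0.3 kcal/mol, is what to expect at B3LYP-D3(BJ)/def2-TZVP: it held in eight of ten or more of these steps. For this step the sum is 40.8 kcal/mol and the barrier at B3LYP-D3(BJ)/def2-TZVP 40.7 kcal/mol: 0.1 kcal/mol apart, within the allowance; without the median added the miss is 3.5 kcal/mol; this step is itself among the 55 steps counted.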